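Start with what the drawing alone allows. One partner is `CC(=O)[N-:6][N+:4](C)=[CH2:5]`. Its methylene end C5 is doubly bonded to N4, which carries a methyl group and a formal positive charge. N4 is bonded to N6, which bears the formal negative charge and an acetyl group. The other partner is `CO/[CH:1]=[CH:7]/C`. Here C1 carries a methoxy group, C7 carries a methyl group, and the two are joined by a double bond with these groups on opposite sides.

The product is `CO[C@@H:1]1[CH2:5][N:4](C)[N:6](C(C)=O)[C@H:7]1C`, a five-membered ring. To make it, C5-C1 forms and N6-C7 forms. In the same step C5-N4 drops to a single bond and C1-C7 drops to a single bond. The methoxy-bearing carbon ends up next to the methylene carbon, and the methyl-bearing carbon next to the acylated nitrogen. The calculated transition state has the endo shape.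

That is all a drawing can tell, and a sceptic has several things left to ask. Where on the way from the reactant end to the product end does the energy reach its top? How long are the two new bonds there? How high is the climb? Is there any halt on the way?

Two conventions must stand before any number is usable. For the bonds, by bond order is meant the Wiberg bond order in the IAO basis, by charge the IAO charge. For the energies, what follows is electronic energy at B3LYP-D3(BJ)/def2-SVP in the gas phase wherever nothing else is named, with each barrier counted from the complex of the two partners.

Take the halt to begin with: the path has a single stage. There is then only one summit to locate, and the things to look at in it are the two gaps, from the methylene carbon to the methoxy-bearing carbon and from the acylated nitrogen to the methyl-bearing carbon. In the calculation, at 43% of the stretch of the path in which the bonds change the electronic energy at B3LYP-D3(BJ)/def2-SVP in the gas phase is 16.5 kcal/mol above the complex of the two partners, with C5-C1 at 2.15 Å (bond order 0.41), N6-C7 at 2.22 Å (0.31). This is the summit itself, for the transition state lies at 43% of the stretch of the path in which the bonds change. As a verdict on its place, judged by how far the bond changes have come, the transition state is early.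

How far can the height be trusted? A single method is one opinion. The path's own geometry level yields a 16.5 kcal/mol barrier in electronic energy above the complex of the two partners at B3LYP-D3(BJ)/def2-SVP in the gas phase. A second energy on the same geometry comes out as a 20.5 kcal/mol barrier in electronic energy above the complex of the two partners at ωB97M-V/def2-TZVP//B3LYP-D3(BJ)/def2-SVP in the gas phase.

How far along do the two new bonds reach the middle of their change? For the carbon-carbon bond, C5-C1 is half changed at 49% of the stretch of the path in which the bonds change. For the nitrogen-carbon bond, N6-C7 is half changed at 57% of that stretch.

What remains to be known is how the ring looks on the product side of the summit. The same two distances and their bond orders are again the things to watch, along with the energy against the starting complex. The computed path shows that at 74% of the stretch of the path in which the bonds change the electronic energy at B3LYP-D3(BJ)/def2-SVP in the gas phase is 0.8 kcal/mol above the complex of the two partners, with C5-C1 at 1.72 Å (bond order 0.84), N6-C7 at 1.95 Å (0.67). Endo and exo go by the alkene's methyl group here, and not by its ether group.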